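Two groups sit on the reacting atoms in `CC(=O)N(C)c1ccc(-[c:9]2[n:6][n:1][n:2](C)[n:4]2)o1>>CC(=O)N(C)c1ccc([C:9]#[N+:4][N-:2]C)o1.[N:6]#[N:1]`: a methyl group on N2 and a furan ring on C9. The step drawn here, read from left to right, is a loss of dinitrogen from a 2,5-disubstituted tetrazole to a nitrile imine. The tetrazole is a five-membered ring of one carbon and four nitrogens. Going round it from the carbon, the atoms run C9, N6, N1, N2, N4 and back to C9. N6 and N4 are thus the two ring neighbours of C9, while N1 and N4 are the two ring neighbours of N2. N1, N6 and N4 carry no substituent. The furan, a five-membered ring with one oxygen, is joined to C9 through the ring carbon next to its oxygen. The other carbon next to that oxygen bears an amide nitrogen, which carries a methyl group and an acetyl group. The two furan carbons between these positions carry hydrogen only. The amide group is therefore linked to C9 through the furan ring and stands on no reacting atom.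

Two bonds break, both of them in the tetrazole ring: C9-N6 breaks, and N2-N1 breaks. These two bonds lie on either side of N1-N6, so N1 and N6 leave the ring as one unit, the dinitrogen `[N:6]#[N:1]`, in which N1-N6 is drawn as a triple bond. No new connection between atoms appears, since each bond in the products already joins the same two atoms in the tetrazole. The three remaining ring atoms make up the open chain C9, N4, N2 of the nitrile imine `CC(=O)N(C)c1ccc([C:9]#[N+:4][N-:2]C)o1`. There C9-N4 is drawn as a triple bond, N4 bears a formal positive charge, and its neighbour N2 bears a formal negative charge. These two formal charges cancel, so the nitrile imine is neutral overall, as are the tetrazole and dinitrogen. One molecule gives two, and the step as drawn has no further partner. The furan ring, the amide group and the methyl group on N2 are drawn alike on both sides.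

Counted from the minimum at the reactant end of the path, the energies are electronic, at B3LYP-D3(BJ)/def2-SVP in the gas phase; how far a bond has come is measured by the share made of its change in Wiberg bond order from end to end of the path. 42.9 kcal/mol is the barrier, +20.7 kcal/mol the reaction energy. The saddle point in numbers: C9-N6 1.80 Å (bond order 0.55) and N2-N1 2.07 Å (bond order 0.39). On the mean the two breaking bonds have come 65% of their way at the saddle point; the 328 steps of its class computed alike show a median of 68%, eight of ten between 67% and 71%: this step lies under the lower end of that span. Halved at the median of their reaction energies, +20.2 kcal/mol, these steps show a median of 68% at the saddle points of the less uphill half and of 68% in the other half: within a point of each other: in this class the two halves do not part; this step is of the more uphill half. Three classes, computed alike and ordered by their median reaction energies, each with that median and, behind it, the median of how far the bonds have come at its saddle points: a 1,3-dipolar cycloaddition of an azide to an alkyne, 204 steps: -66.6 kcal/mol, 22%; a gas-phase four-centre addition of a single alcohol molecule across the carbonyl group of a ketene, 30 steps: -10.6 kcal/mol, 49%; this step's class, 328 steps: +20.2 kcal/mol, 68%. Within 3 points of the median of this step's class: there lie eight of ten or more of its steps, and so much a next step of the class has to allow for.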